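`Fc1ccc([C@H:4]2[CH:5]=[CH:3][O:1]2)cc1`

Bonds to be made and broken, by atom label: O1-C4 is the one that has to go in `Fc1ccc([C@H:4]2[CH:5]=[CH:3][O:1]2)cc1>>Fc1ccc(/[CH:4]=[CH:5]/[CH:3]=[O:1])cc1`. As drawn, from left to right, this step is a four-electron ring opening of a 2H-oxete. The reactant is a four-membered ring of O1, C3, C5 and C4, with O1 bonded to C3 and C4 and a drawn double bond between C3 and C5. C3 and C5 carry one hydrogen each. C4 is the saturated ring carbon: it bears one hydrogen and the para-fluorophenyl group, and it is a stereocentre as drawn. O1-C4 breaks, and the open chain runs O1, C3, C5, C4. O1-C3 rises to a double bond, and C3 is the aldehyde carbon of the product. C3-C5 drops to a single bond. C5-C4 rises to a double bond. The product is an open-chain enal, with the para-fluorophenyl group on C4 and the aldehyde carbon C3 on C5 drawn trans across that double bond. C4 is no stereocentre in this structure. The zero of every barrier is the reactant at its lowest located minimum; one level serves throughout, B3LYP-D3(BJ)/def2-SVP, and the energies are electronic; nothing was optimised in a solvent model: the gas-phase geometries are kept, and the energy in such a model is computed on them as they are. For this step a barrier of 15.9 kcal/mol in the gas phase stands beside one of 14.3 kcal/mol in a conductor-like polarizable continuum model of acetonitrile, and the shift is -1.6 kcal/mol. Looking at all 318 counted steps of this class, this change of medium moves the barrier by -1.7 kcal/mol in the median; -2.4 kcal/mol to -0.8 kcal/mol covers eight of ten steps; this step is one of the counted; it lies within that span. With a further step of the class in view, the class's rule gives that step's barrier in the conductor-like model of acetonitrile as the one in the gas phase less 1.7 kcal/mol, plus or minus 0.9 kcal/mol, the span's greatest distance from the median; what the margin covers is the shift's spread among the counted steps, not a model's error; more than half of the median shift is margin here (0.9 kcal/mol of 1.7 kcal/mol): the direction carries to a further step, the size much less so. With this step's own numbers the rule reads 15.9 kcal/mol less 1.7 kcal/mol, or 14.2 kcal/mol, and the calculation in the conductor-like model of acetonitrile has 14.3 kcal/mol, so that 0.1 kcal/mol lies between the two, inside the margin; without the 1.7 kcal/mol of the rule the gap is 1.6 kcal/mol.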